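The bonds to make and break, read off `C=[C:8](C)[N@H+:9](C)[O-:4]>>C=[C:8](C)[O:4][NH:9]C`: C8-O4 forms and N9-C8 breaks. What changes in this step is this: a carbon-oxygen bond forms and a carbon-nitrogen bond breaks; the class of this step holds steps that start from one molecule, taken from a public data set and computed anew, that share one pattern of such changes with it. Of a structure only the changing bonds, and which of them have an atom in common, decide on membership; 10 non-hydrogen atoms is the largest member's size.

The reactant is one small molecule with six non-hydrogen atoms: four carbons, N9 and O4. It has two formal charges on neighbouring atoms, plus on N9 and minus on O4, and as a whole it is neutral. The N9 and O4 pair reads as an amine oxide with a hydrogen on nitrogen. N9 carries four different groups: a hydrogen, a methyl group, O4 and C8, and the drawing fixes its configuration. O4 is bonded to N9 alone and has no hydrogen. C8 is an alkene carbon. Besides N9 it bears a methyl group and a double bond to a terminal methylene, which makes the fragment on nitrogen an isopropenyl group. C8 and O4 are both bonded to N9, which puts them one atom apart in the reactant. In the product the new bond is C8-O4, so the isopropenyl group stands on O4, and O4 is now bonded to both C8 and N9 and carries no formal charge. N9 bears a hydrogen, a methyl group and O4, and it too carries no formal charge.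

In this class one molecule passes through the saddle point; its barriers here are measured from the minimum at the reactant end of the path, at B3LYP-D3(BJ)/def2-SVP, on that level's own geometries and harmonic frequencies, the gas ideal at 1 atm, 298.15 K. To the electronic barrier are added the changes in zero-point energy and thermal enthalpy and the entropy term, which is minus the temperature times the change in entropy. In free energy the barrier of this step reads 32.4 kcal/mol, in electronic energy 33.8 kcal/mol: they differ by the correction, -1.4 kcal/mol. In the 137 steps counted for this class the median correction is -2.3 kcal/mol, four in five from -3.4 kcal/mol to -0.6 kcal/mol; this step's correction lies inside that range. An estimate for a further step of the class: its electronic barrier with 2.3 kcal/mol taken off, give or take 1.7 kcal/mol; at least four counted steps in five bear that out. On this step the rule predicts 31.5 kcal/mol, the calculation finds 32.4 kcal/mol, 0.9 kcal/mol away, inside the margin.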